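`C[B:3](C)[O:2][C:9](c1cccc(F)c1)=[CH2:5].[CH2:1]=[O:7]>>C[B:3](C)[O:7][CH2:1][CH2:5][C:9](c1cccc(F)c1)=[O:2]`

`C[B:3](C)[O:2][C:9](C(F)(F)F)=[CH2:5].[CH2:1]=[O:7]>>C[B:3](C)[O:7][CH2:1][CH2:5][C:9](C(F)(F)F)=[O:2]`

The two reactions shown share their class: either one, taken from left to right as drawn, is an aldol addition of a boron enolate to an aldehyde over a ring of six in which boron passes from the enolate's oxygen to the aldehyde's.

The single change between the two structures: the 3-fluorophenyl member carries a 3-fluorophenyl group where the trifluoromethyl member carries a trifluoromethyl group. The left-hand side of each member holds two separate molecules. One is the boron enolate, with a terminal methylene carbon, C5, double-bonded to C9, and with C9 bonded through O2 to B3, which bears two methyl groups. The other is formaldehyde, C1 double-bonded to O7. The right-hand side of each member holds one open-chain molecule: B3 with its two methyl groups sits on O7, then come C1, C5 and C9 in a row, and C9 is a ketone carbon double-bonded to O2. New on the right are C5-C1 and B3-O7. Gone from the right is O2-B3. C5-C9 is drawn double on the left and single on the right, as is O7-C1; C9-O2 is drawn single on the left and double on the right. The changed group sits on C9 on both sides, directly on an atom whose bonds change. C9 is bonded to O2 and to C5, so the group stands one bond away from the atoms O2 and C5, which hold O2-B3 and C5-C1.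

Which member has the lower, that is the more negative, reaction energy is said only for differences above 1.0 kcal/mol; in the solvent model no structure is relaxed again: reactants and products stand as optimised in the gas phase; a reaction energy is, for both members, the difference between the separate, relaxed molecules of the two sides, left-hand side subtracted from right-hand side; the reaction energies compared are electronic ones, from the single level B3LYP-D3(BJ)/def2-SVP.

Taken in the gas phase, the reaction energy is -36.7 kcal/mol in the 3-fluorophenyl member's case and -31.8 kcal/mol in the trifluoromethyl member's, so that the 3-fluorophenyl member lies 4.9 kcal/mol lower.

In a conductor-like polarizable continuum model of toluene, -36.3 kcal/mol is computed as the reaction energy of the 3-fluorophenyl member, -31.3 kcal/mol as that of the trifluoromethyl member, so that the 3-fluorophenyl member lies 5.0 kcal/mol lower.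

The difference, the trifluoromethyl member's reaction energy less the 3-fluorophenyl member's, is itself a reaction energy: that of a formal exchange, the trifluoromethyl member's reaction run forwards and the 3-fluorophenyl member's run backwards.

The step from the gas phase to the conductor-like model of toluene changes the reaction energy of the 3-fluorophenyl member by +0.4 kcal/mol and that of the trifluoromethyl member by +0.5 kcal/mol; that takes the difference from +4.9 kcal/mol to +5.0 kcal/mol: a change of 0.1 kcal/mol.

In this class, where 43 pairs of 38 reactions are counted, this change of medium shifts a reaction energy by 0.5 kcal/mol and the difference within a pair by 0.2 kcal/mol, median sizes; in eight pairs out of ten the difference changes by at most 0.6 kcal/mol; of 29 pairs with a lower member in the gas phase, that member is still the lower in the conductor-like model of toluene in 27, the other one in none, and the call is too close in 2; this pair was itself counted for the class.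

For a pair of the class that was not counted, the difference in the conductor-like model of toluene can be put equal to the one in the gas phase, a rule that is off by 0.6 kcal/mol or less eight times out of ten; of the 29 ranked pairs the ranking survives in 27; single reaction energies are shifted at least twice as much, 0.5 kcal/mol against 0.2 kcal/mol in the median; whether the continuum model is right in itself, these counts do not say.

The rule, applied to this pair, misses by 0.1 kcal/mol, within the 0.6 kcal/mol allowed; in the gas phase as in the conductor-like model of toluene, the lower reaction energy belongs to the 3-fluorophenyl member.

How often such an estimate holds was counted on some computed cases of the class; for further cases it may hold less often.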